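Looking at `N/[N:2]=[C:9](N)/[CH:4]=[CH:7]\N` and `N[N:2]1[C:9](N)=[CH:4][C@H:7]1N`, the forecaster thought at once of a four-electron ring closure, with the two ends of a conjugated chain of four atoms being joined. Let us put that chain on the board ourselves. N2 is doubly bonded to C9, C9 is singly bonded to C4, and C4 is doubly bonded to C7. N2, C9 and C7 each carry an amino group. On the product side C7-N2 forms and the ring has four members. C9-N2 drops to a single bond. C9-C4 rises to a double bond. C4-C7 drops to a single bond.

Now the reasoning toward the guesses. The forecaster reasoned that the open chain would be stabilised by conjugation along its length, and that the three amino groups would add to this. It reasoned that the small ring would cut that conjugation and should therefore lie well above the open chain in energy. The forecaster judged the amino-bearing C7 to be a poor partner for the lone pair on N2, so it expected no polar shortcut. The forecaster concluded that the barrier should be high, somewhat softened by the nitrogen terminus. For the geometry, the forecaster argued that a costly closure to a small ring should have a transition state like the product. It therefore expected a late saddle point, with the new bond expected to be fairly short yet still beyond a normal single bond.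

We turn to the calculation, geometry before energy. At the saddle point the reacting atoms form a ring of four atoms, and the calculation gives C7-N2 measuring 2.12 Å at the transition state. For reference, it gives C7-N2 measuring 1.56 Å at the product end of the path. The mode that carries the system across has a single imaginary frequency of 377i cm-1, and the path runs in one stage.

How far along are the bonds? A word on definitions: the charges are IAO charges and the bond orders are of Wiberg's kind, in the IAO basis, at B3LYP-D3(BJ)/def2-SVP. The calculation then gives a bond order of 0.40 for C7-N2 at the transition state, and C7-N2 has made 43% of its change in bond order. Around the rest of the ring we find a bond order of 1.21 for C4-C7, a bond order of 1.38 for C9-C4 and a bond order of 1.32 for C9-N2.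

And how high is the climb? The convention: energies are given in electronic energy at ωB97M-V/def2-TZVP//B3LYP-D3(BJ)/def2-SVP in the gas phase, unless something else is named, and a barrier is counted from the minimum at the reactant end of the path. The calculation gives a barrier of 50.8 kcal/mol in electronic energy above the minimum at the reactant end of the path at ωB97M-V/def2-TZVP//B3LYP-D3(BJ)/def2-SVP in the gas phase. For the whole step it gives a reaction energy of 29.6 kcal/mol in electronic energy between the minima at the two ends of the path at ωB97M-V/def2-TZVP//B3LYP-D3(BJ)/def2-SVP in the gas phase.

Now we go through the guesses one at a time. On the height, the blind forecast of 38.0 kcal/mol for the barrier in electronic energy above the minimum at the reactant end of the path at ωB97M-V/def2-TZVP//B3LYP-D3(BJ)/def2-SVP in the gas phase came out 12.8 kcal/mol too low. On the distance between the two chain ends, the blind forecast of 1.95 Å for C7-N2 at the transition state came out 0.17 Å too short. On where the saddle point lies along the path, the blind forecast that the transition state would be late does not hold: the saddle point is central.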